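Look at the drawing, `COCC(COC)[S@@H+:9][SiH2-:6]>>COCC(COC)[S:9][SiH3:6]`, and you can name the bonds: Si6-H9 forms and S9-H9 breaks. The step drawn here, read from left to right, is a shift of a hydrogen from sulfur to silicon in the Lewis adduct of a silylene with a single thiol molecule, the second half of the insertion into the S-H bond, computed in the gas phase. What sits on the reacting atoms? On the left, S9 carries a formal plus charge and holds H9, Si6 and a carbon bearing two methoxymethyl groups. Si6 carries a formal minus charge and two hydrogens of its own. On the right, both formal charges are gone and Si6 has three hydrogens. So H9 has to pass between two atoms that are bonded to each other throughout.

Now take the saddle point, and ask how long the two bonds are there. The optimised structure has Si6-H9 at 1.65 Å and S9-H9 at 1.64 Å at the transition state. For comparison, the two ends of the path offer S9-H9 measuring 1.36 Å at the reactant end of the path and Si6-H9 measuring 1.49 Å at the product end of the path.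

How far has each bond come? Bond orders are Wiberg bond orders in the IAO basis and charges are IAO charges, at B3LYP-D3(BJ)/def2-SVP. Si6-H9 has made 59% of its change in bond order at the transition state, and S9-H9 has made 58% of its change in bond order. At the transition state, Si6-H9 and S9-H9 are about equally far along. The saddle point is central. What about the link between the two heavy atoms? There you find a bond order of 0.75 for Si6-S9 at the transition state.

Where does the charge go as H9 moves across? For Si6, the calculation has -0.08 e on Si6 at the reactant end of the path, against 0.20 e on Si6 at the transition state. For S9, the pair is 0.22 e on S9 at the reactant end of the path, against -0.06 e on S9 at the transition state. And what does H9 itself carry? It has 0.09 e on H9 at the reactant end of the path, against 0.06 e on H9 at the transition state.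

What does the path look like overall? The path runs in one stage. And how high is the climb? For the energies, here the level is ωB97M-V/def2-TZVP//B3LYP-D3(BJ)/def2-SVP in the gas phase, energies are told in electronic energy and a barrier is measured from the reactant at its lowest located minimum, save where something else is named. The calculation gives a 22.8 kcal/mol barrier above the reactant at its lowest located minimum, in electronic energy at ωB97M-V/def2-TZVP//B3LYP-D3(BJ)/def2-SVP in the gas phase. Where does the step end, then? It closes with a reaction energy of -44.9 kcal/mol between the reactant and the product, each at its lowest located minimum, in electronic energy at ωB97M-V/def2-TZVP//B3LYP-D3(BJ)/def2-SVP in the gas phase.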